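The question is what exchanging the benzyl group of `O=[C:2]1[CH2:4]/[C:7](=C/Cc2ccccc2)[O:3]1` for the trifluoromethoxy group of `O=[C:2]1[CH2:4]/[C:7](=C/OC(F)(F)F)[O:3]1` does to the barrier of the ring's fragmentation. Both reactants are four-membered rings with a carbonyl group and an exocyclic double bond. Going round the ring one meets C2, which carries the carbonyl oxygen, then O3, C7 and the methylene carbon C4. C7 carries the exocyclic double bond. The varied group sits on the outer carbon of that double bond. That carbon is bonded to C7, and neither it nor the group belongs to the ring. The benzyl member reacts as `O=[C:2]1[CH2:4]/[C:7](=C/Cc2ccccc2)[O:3]1>>O=[C:2]=[O:3].C(Cc1ccccc1)=[C:7]=[CH2:4]`, and the trifluoromethoxy member gives carbon dioxide and `[CH2:4]=[C:7]=COC(F)(F)F`. C4-C2 and O3-C7 break, and C4-C7 and C2-O3 rise to double bonds.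

From these structures the forecaster reasoned that positive character would build on C7 in the transition state. The benzyl group should ease that build-up through mild electron release. The trifluoromethoxy group should raise the energy of the transition state by its inductive pull. The forecaster reasoned that its reactant would enjoy some ground-state stabilisation, and that this would have to be paid for on the way up. The forecaster expected the benzyl member to have the lower barrier, and it judged that the gap would stay small with the group one atom removed from C7.

Energies are given in electronic energy at ωB97M-V/def2-TZVP//B3LYP-D3(BJ)/def2-SVP in the gas phase, unless something else is named, and a barrier is counted from the reactant at its lowest located minimum. On the order of the two barriers: the blind forecast that the benzyl member would have the lower barrier holds: the barrier in electronic energy above the reactant at its lowest located minimum at ωB97M-V/def2-TZVP//B3LYP-D3(BJ)/def2-SVP in the gas phase for the trifluoromethoxy member, 58.8 kcal/mol, is higher than that for the benzyl member, 48.7 kcal/mol. The blind forecast of 2.0 kcal/mol for the gap by which the benzyl member would lie below the other, both barriers taken in electronic energy above the reactant at its lowest located minimum at ωB97M-V/def2-TZVP//B3LYP-D3(BJ)/def2-SVP in the gas phase, came out 8.1 kcal/mol too small. In the calculation, the barrier in electronic energy above the reactant at its lowest located minimum at ωB97M-V/def2-TZVP//B3LYP-D3(BJ)/def2-SVP in the gas phase of the benzyl member lies 10.1 kcal/mol below that of the trifluoromethoxy member.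

Now to the transition states. The group stands next to C7. The bond to ask about next is O3-C7. O3-C7 at the transition state of the benzyl member, 2.18 Å, is longer than that bond at the transition state of the trifluoromethoxy member, 2.03 Å. C4-C2, the other breaking bond, comes next: C4-C2 at the transition state of the trifluoromethoxy member, 1.89 Å, is longer than that bond at the transition state of the benzyl member, 1.76 Å. For the progress of the bonds, the bond orders are of Wiberg's kind, in the IAO basis, at B3LYP-D3(BJ)/def2-SVP. The mean share of their change in bond order that the two breaking bonds have made at the transition state of the trifluoromethoxy member, 63%, and that at the transition state of the benzyl member, 60%, are about the same. O3-C7 is further along than C4-C2 at the transition state of the trifluoromethoxy member, and at the transition state of the benzyl member, C4-C2 is less advanced than O3-C7. The evenness of the two changes is given by the synchronicity: the synchronicity at the transition state of the trifluoromethoxy member, 0.82, is larger than that at the transition state of the benzyl member, 0.65. Along the path, the transition state of the trifluoromethoxy member is late, and the transition state of the benzyl member is central. The step ends at carbon dioxide and the allene as separate molecules, where the reaction energy in electronic energy between the separate, relaxed molecules of the two sides at ωB97M-V/def2-TZVP//B3LYP-D3(BJ)/def2-SVP in the gas phase for the benzyl member, 1.9 kcal/mol, is higher than that for the trifluoromethoxy member, 0.4 kcal/mol.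

Does the C4-C2 distance go along with the barrier here?

In this pair the lower barrier in electronic energy above the reactant at its lowest located minimum at ωB97M-V/def2-TZVP//B3LYP-D3(BJ)/def2-SVP in the gas phase goes with the shorter C4-C2 distance at the transition state.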